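`NOC(=O)[CH:7]=[C:2]=O.[CH4:5]`

Name the bonds that have to be made and broken between C7, C2, H5 and C5 in this reaction: `NOC(=O)[CH:7]=[C:2]=O.[CH4:5]>>NOC(=O)[CH2:7][C:2](=O)[CH3:5]`. What changes in this step is this: a carbon-carbon bond forms, a carbon-hydrogen bond forms, a carbon-hydrogen bond breaks and a carbon-carbon double bond becomes a single bond; the class of this step holds steps that start from two molecules, taken from a public data set and computed anew, that share one pattern of such changes with it. Of a structure only the changing bonds, and which of them have an atom in common, decide on membership; 10 non-hydrogen atoms is the largest member's size.

What are the two molecules, then? On the left you have a ketene. Its carbon C2 carries a doubly bonded oxygen and a double bond to C7. C7 bears one hydrogen and a carbonyl carbon, and that carbonyl carbon carries a second oxygen, which links on to an amino nitrogen. The other molecule is methane, with C5 as its carbon and H5 as one of its four hydrogens.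

Where does each atom of methane end up? Start with the hydrogen: C5-H5 breaks, and C7-H5 forms, the new bond on C7. Now the carbon: C5-C2 forms, the new bond on C2. Between the two ketene carbons, C7-C2 drops to a single bond.

What do the reacting atoms make at the saddle point? There, C7, H5, C5 and C2 form a ring of four atoms.

And the product? C7 now bears two hydrogens and stands between C2 and the carbonyl carbon. C2 is now a ketone carbon, and it bears the methyl group of C5.

In this class two molecules meet at the saddle point; level, geometries and harmonic frequencies: B3LYP-D3(BJ)/def2-SVP; ideal gases, 298.15 K, 1 atm each; barriers count from the separated molecules. A free energy of activation holds more than the electronic barrier: the changes in zero-point energy and thermal enthalpy, and the entropy change times minus the temperature. This step's barrier: 62.4 kcal/mol in electronic energy, 72.0 kcal/mol in free energy; the correction is +9.6 kcal/mol. Two molecules become one unit at the saddle point, so free motion turns into vibration: the entropy term alone comes to +11.5 kcal/mol. Counted over 72 of the class's steps, the correction has a median of +12.5 kcal/mol; the middle four fifths reach from +10.0 kcal/mol to +14.5 kcal/mol; the step told here lies under that range. On a further step of the class add 12.5 kcal/mol to the electronic barrier and keep a margin of 2.5 kcal/mol: that held in at least four of five counted steps. Applied here the rule yields 74.9 kcal/mol, the calculation 72.0 kcal/mol; that leaves 2.9 kcal/mol, which is outside the margin.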